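Two molecules start both paths, and what differs is which way round they meet. One is `Br[C:1]#[N+:6][O-:4]`: a chain of three atoms, C1, N6 and O4, with a bromine on C1. The other is `O=C(Oc1ccccc1)[CH:5]=[CH2:9]`: an alkene whose C5 carries the phenyl ester group and whose C9 is a methylene end. The chain offers two ends, C1 and O4, the alkene offers two ends, C5 and C9, and a chemist can pair them up in two ways.

One pairing is drawn as `Br[C:1]#[N+:6][O-:4].O=C(Oc1ccccc1)[CH:5]=[CH2:9]>>O=C(Oc1ccccc1)[C@@H:5]1[O:4][N:6]=[C:1](Br)[CH2:9]1`. Here C1-C9 forms and O4-C5 forms, and O4 ends up bonded to the carbon with the ester group. This is the substituted carbon at oxygen path, and it leads to the ring `O=C(Oc1ccccc1)[C@H]1CC(Br)=NO1`. The other pairing is drawn as `Br[C:1]#[N+:6][O-:4].O=C(Oc1ccccc1)[CH:5]=[CH2:9]>>O=C(Oc1ccccc1)[C@@H:5]1[C:1](Br)=[N:6][O:4][CH2:9]1`. Here C1-C5 forms and O4-C9 forms, and the carbon with the ester group ends up bonded to C1. This is the substituted carbon at carbon path, and it leads to the ring `O=C(Oc1ccccc1)[C@H:5]1[CH2:9][O:4][N:6]=[C:1]1Br`. Both products are five-membered rings built from C1, N6, O4, C5 and C9, and in both the bromine stays on C1 and the ester group stays on C5. In both, C5-C9 drops to a single bond and C1-N6 drops from a triple to a double bond. The two rings differ in their links: in one, O4 and C5 are neighbours, and in the other, O4 and C9 are.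

That leaves some open questions for anyone weighing the two rings. How far have the new bonds come at each transition state? Do the two new bonds on a path grow evenly, or does one run ahead? How high is each barrier from the common start? And does the gap between the paths show up in the products too?

To talk about how far a bond has come, a yardstick is needed: the bond orders are of Wiberg's kind, in the IAO basis, at B3LYP-D3(BJ)/def2-SVP.

Take the substituted carbon at oxygen path. At its transition state the reacting atoms form a ring of five atoms, and the ester carbonyl is s-cis. The optimised structure has 2.21 Å for C1-C9 and 2.46 Å for O4-C5 at the transition state of the substituted carbon at oxygen path. On average the two forming bonds stand at 23% of their change in bond order.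

Now the substituted carbon at carbon path, again with a ring of five reacting atoms and an s-cis ester carbonyl. Here the optimised structure shows 2.30 Å for C1-C5 and 2.24 Å for O4-C9 at the transition state of the substituted carbon at carbon path. On average the two forming bonds stand at 26% of their change in bond order.

Next, the energies. The setting, unless another is named: electronic energy, ωB97M-V/def2-TZVP//B3LYP-D3(BJ)/def2-SVP, the gas phase, with a barrier measured from the separated molecules. How high does each path go? From the substituted carbon at carbon path to the substituted carbon at oxygen path the barrier in electronic energy above the separated molecules at ωB97M-V/def2-TZVP//B3LYP-D3(BJ)/def2-SVP in the gas phase goes down by 2.2 kcal/mol, from 8.7 kcal/mol to 6.5 kcal/mol. The substituted carbon at oxygen path is favoured over the substituted carbon at carbon path, of the paths computed.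

Where do the two transition states differ? Start with their place along the way from reactants to products: the transition state is early in both paths. Then the amount of bonding at each one: the mean share of their change in bond order that the two forming bonds have made at the transition state of the substituted carbon at carbon path, 26%, and that at the transition state of the substituted carbon at oxygen path, 23%, are about the same. Then how evenly the two new bonds grow on each path. The synchronicity at the transition state of the substituted carbon at oxygen path, 0.77, is smaller than that at the transition state of the substituted carbon at carbon path, 0.96. Looking at that balance bond by bond, at the transition state of the substituted carbon at carbon path, O4-C9 and C1-C5 are about equally far along.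

Then the products. The reaction energy in electronic energy between the separate, relaxed molecules of the two sides at ωB97M-V/def2-TZVP//B3LYP-D3(BJ)/def2-SVP in the gas phase on the substituted carbon at carbon path, -54.6 kcal/mol, and that on the substituted carbon at oxygen path, -55.0 kcal/mol, are about the same. Last comes the method behind the geometries, where the barrier in electronic energy above the separated molecules at B3LYP-D3(BJ)/def2-SVP in the gas phase on the substituted carbon at carbon path, 3.3 kcal/mol, and that on the substituted carbon at oxygen path, 2.4 kcal/mol, are about the same.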